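The step is drawn as `C[C:7](=[N+:5]=[CH-:1])[CH2:2][CH2:4]C>>C[C:7](/[N:5]=[CH:1]\[CH2:4]C)=[CH2:2]`, and the groups at its reacting atoms can be read straight off it: C7 carries a methyl group and a propyl chain that runs from C2 through C4 to a methyl end, while C1 at the far side of N5 carries one hydrogen. In this step, as in every member of its class, a carbon-carbon bond forms, a carbon-carbon bond breaks, a carbon-carbon single bond becomes a double bond and a carbon-nitrogen double bond becomes a single bond; the members are steps that start from one molecule, all from a public data set and recomputed here. Of a structure only the changing bonds, and which of them have an atom in common, decide on membership; 9 non-hydrogen atoms is the largest member's size.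

The reactant `[CH-:1]=[N+:5]=[C:7](C)[CH2:2][CH2:4]C` is an open chain in which C7, N5 and C1 stand in a row joined by two double bonds, with the positive formal charge on N5 and the negative formal charge on C1. C2 is a methylene carbon between C7 and C4. C4 is a methylene carbon too, and with its methyl end it makes up an ethyl group on C2. That ethyl group is what changes place. The two carbons that exchange it, C2 and C1, stand at the two ends of the chain C2, C7, N5, C1. C4-C2 breaks and C4-C1 forms. C7-C2 rises to a double bond and C7-N5 drops to a single bond. The product `[CH2:2]=[C:7](C)/[N:5]=[CH:1]\[CH2:4]C` carries no formal charges: C1 now bears the ethyl group beside its hydrogen, and C2 is a terminal methylene carbon.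

Electronic energies in the gas phase, barriers from the minimum at the reactant end of the path; both levels on geometries from B3LYP-D3(BJ)/def2-SVP. This step's barrier reads 63.2 kcal/mol at B3LYP/def2-SVP and 62.0 kcal/mol at B3LYP-D3(BJ)/def2-SVP, a move by -1.2 kcal/mol. Eight of ten of the 38 steps of its class computed alike show a move between -2.1 kcal/mol and -0.4 kcal/mol, with a median of -1.3 kcal/mol: this step lies inside that span. For a next step computed alike expect the barrier at B3LYP-D3(BJ)/def2-SVP within 0.9 kcal/mol of its barrier at B3LYP/def2-SVP plus the class's median: it held in eight of ten or more of these steps. If nothing is added, this step's barrier at B3LYP/def2-SVP is 1.2 kcal/mol off the one at B3LYP-D3(BJ)/def2-SVP; the class's median added gives a sum of 61.9 kcal/mol, 0.1 kcal/mol away: within the allowance. This step is one of the 38 steps counted.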